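The first reactant, `C/[N+:4]([CH2-:1])=[CH:7]/C#N`, is built around the positively charged nitrogen N4. Three carbon substituents sit on N4: a methyl group, the methylene carbon C1 with its formal negative charge, and the carbon C7, which is drawn with a double bond to N4 and carries one hydrogen and a cyano group. The second reactant, `CC[C:8]#[CH:3]`, is a terminal alkyne. Its carbon C3 bears only a hydrogen, and its carbon C8 bears an ethyl group. The product, `CC[C:8]1=[CH:3][C@H:7](C#N)[N:4](C)[CH2:1]1`, is a five-membered ring that contains one nitrogen and one carbon-carbon double bond.

Reading the labels from reactants to product shows what has to happen. The bond C7-C3 forms between the carbon with the cyano group and the unsubstituted alkyne carbon. The bond C1-C8 forms between the methylene carbon and the alkyne carbon with the ethyl group. The triple bond C3-C8 drops to a double bond inside the ring, and the double bond N4-C7 drops to a single bond. The ends of the three-atom unit C1, N4, C7 thus become ring neighbours of the two former alkyne carbons, and C7 becomes a stereocentre that holds the cyano group.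

The drawn structures leave several things open. Does the ring close in one stage or through an intermediate? Where on the path does the transition state lie, and how high is it? How far have the two new bonds come when the top is reached?

Some conventions are needed to follow the path: the charges are IAO charges and the bond orders are of Wiberg's kind, in the IAO basis, and what follows is electronic energy at B3LYP-D3(BJ)/def2-SVP in the gas phase wherever nothing else is named, with each barrier counted from the complex of the two partners.

The walk starts at the reactant end, where the quantities to look at are the two carbon-carbon distances between the partners and the energy that belongs to them. In the calculation, at 1% of the stretch of the path in which the bonds change the electronic energy at B3LYP-D3(BJ)/def2-SVP in the gas phase is 3.4 kcal/mol above the complex of the two partners, with C7-C3 at 2.80 Å (bond order 0.06), C1-C8 at 2.72 Å (0.07).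

The next thing to look for is the top of the profile. On its location, the transition state lies at 31% of the stretch of the path in which the bonds change. The optimised saddle point stands for a barrier of 7.3 kcal/mol in electronic energy above the complex of the two partners at B3LYP-D3(BJ)/def2-SVP in the gas phase. A single-point evaluation on the same geometry yields a barrier of 8.7 kcal/mol in electronic energy above the complex of the two partners at ωB97M-V/def2-TZVP//B3LYP-D3(BJ)/def2-SVP in the gas phase. As for its character, judged by how far the bond changes have come, the transition state is early. The question of the two new bonds at this point has a direct answer: C1-C8 and C7-C3 are about equally far along at the transition state.

Beyond the top, the bond orders of the two forming bonds are the quantities to watch, and each bond has its own midpoint. For one of them, C1-C8 is half changed at 47% of the stretch of the path in which the bonds change. For the other, C7-C3 is half changed at 53% of that stretch.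

A point that lies between these two midpoints displays both forming bonds with their lengths, their bond orders and the energy. There, at 48% of the stretch of the path in which the bonds change the electronic energy at B3LYP-D3(BJ)/def2-SVP in the gas phase is 2.3 kcal/mol above the complex of the two partners, with C7-C3 at 2.30 Å (bond order 0.43), C1-C8 at 2.08 Å (0.54).

The remaining question concerns the shape of the whole profile from the complex to the ring, and the computed path settles it: the path has a single stage.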